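`C[Si](C)(C)[N:1]=[N+:4]=[N-:7].N#C[C:9]#[C:5]C#N`

What does replacing the trimethylsilyl group on N1 with a (trimethylsilyl)methyl group do to the barrier of this azide cycloaddition onto an alkyne?

The trimethylsilyl member is drawn as `C[Si](C)(C)[N:1]=[N+:4]=[N-:7].N#C[C:9]#[C:5]C#N>>C[Si](C)(C)[n:1]1[n:4][n:7][c:5](C#N)[c:9]1C#N`. Its azide `C[Si](C)(C)[N:1]=[N+:4]=[N-:7]` has silicon bonded directly to N1. The azide of the other member, `C[Si](C)(C)C[N:1]=[N+:4]=[N-:7]`, has a methylene group between silicon and N1. The alkyne `N#C[C:9]#[C:5]C#N` is common to both members and carries one cyano group on C9 and one on C5. Two bonds form, N1-C9 and N7-C5, and they close a triazole ring. The varied group therefore sits on N1, an atom that gains a bond. N7, the other reacting end of the azide, stands two bonds away from N1 and carries no group.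

The forecaster reasoned that a silicon atom bonded directly to N1 would polarise the nitrogen-silicon bond toward nitrogen. That should give the whole azide more of the character of the free azide anion and make N7 a better nucleophile toward C5. The forecaster expected only a weak effect of silicon across the methylene group. It expected the direct donation to outweigh that weak effect. The forecaster expected the trimethylsilyl member to have the lower barrier and guessed a size for the gap between the two.

The setting, unless another is named: electronic energy, ωB97M-V/def2-TZVP//B3LYP-D3(BJ)/def2-SVP, the gas phase, with a barrier measured from the separated molecules. The blind forecast that the trimethylsilyl member would have the lower barrier does not hold: the barrier in electronic energy above the separated molecules at ωB97M-V/def2-TZVP//B3LYP-D3(BJ)/def2-SVP in the gas phase for the (trimethylsilyl)methyl member, 12.4 kcal/mol, is lower than that for the trimethylsilyl member, 15.1 kcal/mol. As for the size of the gap, the blind forecast of 2.0 kcal/mol for the gap by which the trimethylsilyl member would lie below the other, both barriers taken in electronic energy above the separated molecules at ωB97M-V/def2-TZVP//B3LYP-D3(BJ)/def2-SVP in the gas phase, came out 4.7 kcal/mol too large. In the calculation, the barrier in electronic energy above the separated molecules at ωB97M-V/def2-TZVP//B3LYP-D3(BJ)/def2-SVP in the gas phase of the (trimethylsilyl)methyl member lies 2.7 kcal/mol below that of the trimethylsilyl member.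

Next come the transition states. Bond orders are Wiberg bond orders in the IAO basis, at B3LYP-D3(BJ)/def2-SVP. The varied group stands on N1. The bond to ask about is N1-C9, then N7-C5 at the other end of the azide. The two members are about the same in the mean share of their change in bond order that the two forming bonds have made, the share of its change in bond order that N1-C9 has made, the share of its change in bond order that N7-C5 has made and the synchronicity, all at the transition state. Along the path, the transition state is early in both members.

The products are `C[Si](C)(C)n1nnc(C#N)c1C#N` and `C[Si](C)(C)Cn1nnc(C#N)c1C#N`. At this end of the step, the reaction energy in electronic energy between the separate, relaxed molecules of the two sides at ωB97M-V/def2-TZVP//B3LYP-D3(BJ)/def2-SVP in the gas phase for the (trimethylsilyl)methyl member, -79.8 kcal/mol, is lower than that for the trimethylsilyl member, -70.5 kcal/mol. Finally, the barrier in electronic energy above the separated molecules at B3LYP-D3(BJ)/def2-SVP in the gas phase for the (trimethylsilyl)methyl member, 8.1 kcal/mol, is lower than that for the trimethylsilyl member, 11.0 kcal/mol.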